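Can you walk me through this step: `c1c(ccc(F)c1)/[N:6]=[CH:5]/c1c(sc2ccccc12)-c1cccc(Cl)c1.C1CCC[C:2]([N:7]2CCC[C@H]2[C:3](=O)[OH:11])=[CH:8]1>>c1(Cl)cc(-c2c([C@@H:5]([NH:6]c3ccc(F)cc3)[C@H:8]3CCCC/[C:2]3=[N+:7]3\CCC[C@H]3[C:3]([O-:11])=O)c3c(s2)cccc3)ccc1`?

Gladly, and we begin with what the drawing tells us. In the substrate, C5 carries one hydrogen and a benzothiophene ring. The ring carbon next to the one bonded to C5 bears a chlorophenyl group and sits beside the ring sulfur. N6, doubly bonded to C5, bears a fluorophenyl group. In the cyclohexanone proline enamine, C2 and C8 are joined by the double bond of the six-membered ring, and C8 carries one hydrogen. N7 sits on C2 and belongs to the five-membered proline ring. The ring carbon next to N7 bears the carboxylic acid group, made up of C3, O11 and the acidic hydrogen H11.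

The step is an addition of a proline enamine to an imine.

Now compare the two sides. Two bonds form, C5-C8 and N6-H11, and one breaks, H11-O11. H11 sits on O11 in the reactants and on N6 in the product. C2-C8 becomes a single bond, N7-C2 becomes double, and N6-C5 drops to a single bond. In the product, N7 bears a formal positive charge and O11 a formal negative charge.

That leaves some open questions. At the transition state, how far apart are C5 and C8? To which atom is H11 bound there? And how large is the barrier?

The computed saddle point shows lengths of 2.31 Å for C5-C8 and 1.04 Å for N6-H11 and 1.68 Å for H11-O11 at the saddle point. On the reactant side, the calculation gives an H11-O11 distance of 0.97 Å at the start of the path. On the product side, it has a C5-C8 distance of 1.55 Å at the path's end and N6-H11 measuring 1.03 Å at the product end of the path.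

Now to the bonds themselves. The bond orders are Wiberg values, from GFN2-xTB. What do the three bonds that form or break look like at the transition state? The calculation returns a bond order of 0.29 for C5-C8 at the saddle, beside a bond order of 0.81 for N6-H11 and a bond order of 0.08 for H11-O11. And the two bonds around C2? The saddle point has a bond order of 1.41 for C2-C8 and a bond order of 1.34 for N7-C2. What of the imine bond, and of the carbon-oxygen bond at O11, which is drawn single on both sides? There the computed structure has a bond order of 1.33 for N6-C5 and a bond order of 1.43 for O11-C3.

A word before any energy: counting starts at the partners' complex, with gas-phase electronic energy, unless said otherwise. OrbMol v2 (a neural network potential) yielded both geometries and energies.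

What is the barrier, then? The calculation returns a barrier that comes to 22.5 kcal/mol. And where does the step finish? It comes out with a reaction energy of -7.6 kcal/mol from one end of the path to the other. The path began from a single starting conformer. The potential mimics ωB97M-V with def2-TZVPD. The energy of the saddle point was lowered by three tenths of a kcal/mol, a shift fitted to DFT on like steps.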